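Student: How high is the barrier when the ring hydrogen of `Nc1coc(=O)[nH]1` moves over to the amino nitrogen, and how near did a guess from the drawing alone come?

Let us begin with what the forecaster could see. It had the two drawn structures, the reactant `O=c1[nH]c([NH2:6])[cH:5]o1` and the product `O=c1[nH]c([NH3+:6])[c-:5]o1`, and it was told which bonds change, at which level and in which medium. It saw no energy, no distance and no charge from any calculation.

The drawing itself is quickly read. H5 sits on the ring carbon C5. The amino nitrogen N6 hangs on the neighbouring ring carbon. In this step C5-H5 breaks and N6-H5 forms. The product is drawn with a formal negative charge on C5 and a formal positive charge on N6. The whole reaction is `O=c1[nH]c([NH2:6])[cH:5]o1>>O=c1[nH]c([NH3+:6])[c-:5]o1`.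

Now the reasoning. The forecaster pictured the hydrogen passing over in a small, tight ring of reacting atoms with nothing around it to help. It reasoned that the lone pair of the amino nitrogen was already given into the ring, so that N6 would be a poor acceptor for the arriving hydrogen. It argued that the hydrogen on C5 should not be acidic, because the pair left behind would lie where the ring could not spread it out. The forecaster thought that the two opposite charges of the product would have no surroundings to steady them. From this it expected a costly product, and it expected a transition state that would look like that product. The hydrogen should then be found closer to its new partner than to its old one. It expected C5-H5 to be stretched beyond a normal bond, and it expected N6-H5 to be only a little beyond its finished length. The tight path of the hydrogen would, in the forecaster's view, add further to the cost of the climb.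

What does the calculation give? Geometry comes first. In the transition state the reacting atoms form a ring of four atoms. The path starts with C5-H5 measuring 1.08 Å at the reactant end of the path and it closes with N6-H5 measuring 1.04 Å at the product end of the path. In between, the saddle point shows 1.27 Å for N6-H5 and 1.57 Å for C5-H5 at the transition state. For what follows, the charges are IAO charges and the bond orders are of Wiberg's kind, in the IAO basis, at B3LYP-D3(BJ)/def2-SVP. The calculation gives an N6-H5 bond order of 0.49 at the transition state and a C5-H5 bond order of 0.39. As for how the two bonds share the work, along the path C5-H5 and N6-H5 change together, and on average the two forming and breaking bonds stand at 61% of their change in bond order at the transition state. The charges tell where the electrons go. The carbon starts with a charge of -0.01 e on C5 at the reactant end of the path, and the nitrogen with a charge of -0.52 e on N6. At the saddle point the calculation finds a charge of -0.17 e on C5 at the transition state and a charge of -0.37 e on N6.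

Now to your question about height. A word on the convention: energies are given in electronic energy at ωB97M-V/def2-TZVP//B3LYP-D3(BJ)/def2-SVP in the gas phase, unless something else is named, and a barrier is counted from the minimum at the reactant end of the path. The calculation gives a barrier of 82.2 kcal/mol in electronic energy above the minimum at the reactant end of the path at ωB97M-V/def2-TZVP//B3LYP-D3(BJ)/def2-SVP in the gas phase. For the whole step it gives a reaction energy of 70.2 kcal/mol in electronic energy between the minima at the two ends of the path at ωB97M-V/def2-TZVP//B3LYP-D3(BJ)/def2-SVP in the gas phase.

That leaves the guesses, one by one. On the look of the saddle point: the blind forecast that the transition state would be late holds: the transition state is late. On the new bond: the blind forecast of 1.28 Å for N6-H5 at the transition state came out 0.01 Å too long, which counts as a hit. On the old bond: the forecast of 1.42 Å for C5-H5 came out 0.15 Å too short, which counts as a hit. On the height of the climb: the blind forecast of 62.0 kcal/mol for the barrier in electronic energy above the minimum at the reactant end of the path at ωB97M-V/def2-TZVP//B3LYP-D3(BJ)/def2-SVP in the gas phase came out 20.2 kcal/mol too low.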